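As drawn in `N#C[CH2:8][NH2:6]>>N#C[CH-:8][NH3+:6]`, a cyano group sits on the reacting carbon C8, and the amino nitrogen N6 stands directly next to that carbon. A class here gathers steps in which the same bonds change; in this step a hydrogen-nitrogen bond forms and a carbon-hydrogen bond breaks; its fellow members are steps that start from one molecule, from two public data sets, recomputed here. The sorting looks at the changing bonds and at which of them share an atom, at nothing beyond in the molecule; the members hold up to 9 non-hydrogen atoms. The reactant, `N#C[CH2:8][NH2:6]`, is aminoacetonitrile, and its non-hydrogen atoms form an open chain of four: the nitrile nitrogen, the nitrile carbon, C8 and N6. C8 is a methylene carbon: besides the cyano group and N6 it bears two hydrogens, one of which is the named H8. N6 bears two hydrogens and no formal charge. The step is a transfer of H8 between two directly bonded atoms of the one molecule: C8-H8 breaks and N6-H8 forms. The product, `N#C[CH-:8][NH3+:6]`, is new in its two formal charges. C8 now bears one hydrogen and a formal negative charge, and N6 bears three hydrogens, the former H8 among them, and a formal positive charge. The net charge of the molecule is zero on both sides of the arrow. Electronic energies in the gas phase, barriers from the minimum at the reactant end of the path; both levels on geometries from B3LYP-D3(BJ)/def2-SVP. The barrier of this step: 69.4 kcal/mol at B3LYP-D3(BJ)/def2-SVP; 71.4 kcal/mol at ωB97M-V/def2-TZVP; the move, +2.0 kcal/mol. In its class, 223 steps computed alike, the same change comes to -0.8 kcal/mol in the median and to between -2.2 kcal/mol and +1.9 kcal/mol in eight of ten: this step lies over the upper end of that span. Here the allowance outweighs the class's median move, -0.8 kcal/mol; what carries over to a next step computed alike is the barrier at B3LYP-D3(BJ)/def2-SVP plus the class's median, with an allowance of 2.7 kcal/mol, as an estimate of the barrier at ωB97M-V/def2-TZVP: eight of ten or more of the counted steps lay inside. This step's own barriers, 69.4 kcal/mol at B3LYP-D3(BJ)/def2-SVP and 71.4 kcal/mol at ωB97M-V/def2-TZVP, differ by 2.0 kcal/mol; the sum with the median, 68.6 kcal/mol, is 2.8 kcal/mol off, outside the allowance; here the barrier at B3LYP-D3(BJ)/def2-SVP taken as it is lies nearer than the sum. The 223 steps counted include this step.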